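`Nc1nn2c([CH:5]=[O:2])c(-c3ccccc3)nc2s1.[IrH+:6]<-1<-2<-3<-4<-5(<-[c]6([c]1(C)[c-]2([c]4(C)[c]63C)C)C)[O:7]CC[NH:1]5C`

A: The methylated carbon ring stays on Ir6 on both sides of the step, O7 and N1 stay bonded to Ir6, and the carbon chain between O7 and N1 stays as well. A methyl group also stays on N1.

B: The other partner keeps its fused ring system, with its sulfur atom, its amino group and its phenyl group. The step, an iridium hydride complex meeting a fused heteroaromatic aldehyde, reads `Nc1nn2c([CH:5]=[O:2])c(-c3ccccc3)nc2s1.[IrH+:6]<-1<-2<-3<-4<-5(<-[c]6([c]1(C)[c-]2([c]4(C)[c]63C)C)C)[O:7]CC[NH:1]5C>>Nc1nn2c([CH2:5][OH:2])c(-c3ccccc3)nc2s1.[Ir+:6]<-1<-2<-3<-45([O:7]CC[N:1]5C)<-[c]5(C)[c-]4([c]3(C)[c]2([c]15C)C)C`.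

A: The step is a transfer of two hydrogens, one from iridium and one from nitrogen, to a carbonyl group.

B: By the drawing, C5-H6 and O2-H1 form while Ir6-H6 and N1-H1 break.

A: Behind coordinates and energies stands a neural network potential named OrbMol v2.

B: In the starting complex Ir6 carries pentamethylcyclopentadienyl and an amino alkoxide. The charges drawn on the metal and on its ring cancel, and the complex is neutral. At the start and at the end the two drawn molecules form a single complex.

A: The forecaster had the structures, the type of step, the method and a remark on the start, but no number. The forecaster took the metal for a saturated, neutral centre, with the methylated ring and the anionic O7 pushing electron density onto it and making H6 strongly hydridic. It reasoned that N1, held on the metal, acidified H1, which could then hold O2 by a hydrogen bond. From this it pictured an outer-sphere, concerted but asynchronous transfer, with the aldehyde staying off the metal, H6 reaching C5 first and H1 following late to O2 as the developing alkoxide pulled on it. It judged that the fused ring was electron-poor and made C5 a good acceptor despite a slight push from the amino group (probably a mistake, as the ring is π-rich where the aldehyde sits and donates into the carbonyl), and it reasoned that this pairing of hydridic donor and supposedly activated acceptor pointed to a low barrier and an early-to-central saddle point. Against that, it counted the cost of bringing C5 over H6 from a hydrogen-bonded start, and the charge separation poorly stabilised in the gas phase, though the N1 proton offset much of it. It also pictured the metal-hydride bond stretching only a little and the forming C5-H6 bond staying long at the saddle point.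

B: What did the calculation find for the hydride?

A: At the start Ir6-H6 is 1.61 Å, at the transition state 1.95 Å. C5-H6 is 1.22 Å at the transition state and 1.10 Å at the end. At the transition state the hydride lies nearer to carbon than to the metal but still bridges both, and the proton is on the move.

B: And what did it find for the proton?

A: At the start N1-H1 is 1.02 Å, at the saddle point 1.11 Å. The angle N1-H1-O2 measures 169° at the saddle point. The saddle-point length of O2-H1 is left out, as the method fixes it less well. O2-H1 is 0.98 Å at the end.

B: What happened to the carbonyl group and to the atoms held on the metal?

A: O2-C5 moves from 1.22 Å at the start to 1.32 Å at the saddle point and to 1.40 Å at the end. Ir6-N1 moves from 2.16 Å at the start to 2.11 Å at the saddle point and to 1.97 Å at the end. At the start Ir6-O7 is 2.06 Å, at the transition state 2.00 Å, at the end 1.96 Å.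

B: Now the energies. OrbMol v2 imitates ωB97M-V/def2-TZVPD, and a small network taught at that level on similar steps corrected the electronic energies.

A: Zero-point energy is missing from the electronic energies, while a hydrogen moves in this step.

B: Numbers mean gas-phase electronic energy, measured from the first minimum.

A: The step crosses a saddle point 14.1 kcal/mol above the start. A single arrangement and conformer of the partners was followed, and a lower one is not ruled out.

B: The end lies at -0.9 kcal/mol against the start, which counts as level. How did the forecast fare?

A: On the barrier the forecaster said 9.0 kcal/mol, which is 5.1 kcal/mol too low. The guess for Ir6-H6 at the saddle, 1.72 Å, came out 0.23 Å too short. The guess for C5-H6 at the saddle point, 1.63 Å, turned out 0.41 Å too long.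

B: Just this step of the cycle was computed.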